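For `COC(=O)C[C:7]1=[CH:3][C@H:5]([SiH3:6])[CH:9]=[CH:8]1>>COC(=O)C[C:7]1=[CH:8][C@@H:9]([SiH3:6])[CH:5]=[CH:3]1`, the bond to make is Si6-C9 and the bond to break is Si6-C5. The step drawn here, read from left to right, is a [1,5]-sigmatropic shift of a silyl group around a cyclopentadiene ring.

Now the atoms, one by one, as this is where I slip when I reread in a hurry. The reactant is a cyclopentadiene, a five-membered ring that runs C7, C3, C5, C9, C8 and back to C7. Its two double bonds join C7 to C3 and C9 to C8. C5 is the one saturated ring carbon: it carries the silyl group, which is Si6 with its three hydrogens, and one hydrogen of its own. C3, C9 and C8 each carry one hydrogen. C7 carries no hydrogen; its substituent is a methylene group bearing a methyl ester, the one group on the ring apart from the silyl group.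

What happens to the silyl group: Si6 leaves C5 and ends up on C9, the ring neighbour of C5 on the side away from C3. C5 and C9 each bear one hydrogen in both structures, and neither bears the ester side chain. The neighbours of C5 are C3 and C9, and the neighbours of C9 are C5 and C8. C7, with its side chain, is bonded to C3 and C8, and to neither C5 nor C9.

The rest of the ring has to be redrawn to match. C5-C3 rises to a double bond. C8-C7 rises to a double bond. C9-C8 drops to a single bond. C7-C3 drops to a single bond. The fifth ring bond, between C5 and C9, is drawn single on both sides. My tally: one bond forms, one breaks, and four ring bonds change their drawn order.

In the product, C9 is the saturated ring carbon, with the silyl group and one hydrogen, and C7 still carries the ester side chain, now with its double bond to C8. Written without labels, `COC(=O)CC1=C[C@H]([SiH3])C=C1` and `COC(=O)CC1=C[C@@H]([SiH3])C=C1` differ in the one chirality mark at the silyl-bearing carbon: the two are mirror images.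

How far a bond has come means the share that it has made of its change in Wiberg bond order between the path's two ends; energies are electronic, at B3LYP-D3(BJ)/def2-SVP, in the gas phase, counted from the minimum at the reactant end of the path. 14.0 kcal/mol is the barrier, 0.0 kcal/mol the reaction energy. At the saddle point Si6-C9 measures 2.15 Å (bond order 0.43) and Si6-C5 measures 2.15 Å (bond order 0.43). At the saddle point the two forming and breaking bonds have come 50% of their way on the mean; its class, 152 steps computed alike, has a median of 51%, with eight of ten from 49% to 54%: this step lies at the lower edge of that span, within a point of its end. Up to a reaction energy of +1.4 kcal/mol, their median, these steps make up the half with the lower reaction energies, with saddle points at a median of 50%; the other half at 52%: in this class the bonds have come less far at the saddle points of the steps with the lower reaction energies; this step is of the half with the lower reaction energies. Its class beside two others computed alike, in the order of their median reaction energies; each gives that median and the median of how far the bonds have come at the saddle points: 149 steps of the kind a 1,3-dipolar cycloaddition of a nitrile imine to an alkyne: -107.9 kcal/mol, 15%; 36 steps of the kind a transfer of two hydrogens from an amine borane to an imine: -19.1 kcal/mol, 38%; this step's own class, 152 steps: +1.4 kcal/mol, 51%. Within 3 points of the median of this step's class: there lie eight of ten or more of its steps, and so much a next step of the class has to allow for; less far the lower that next step's reaction energy.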